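The diazo compound `Clc1ccc([CH:8]=[N+:7]=[N-:9])cc1` has its carbon end, C8, bonded to a hydrogen atom and to a chlorophenyl ring, with N7 in the middle of the chain and N9 at its free end. As drawn, N7 bears the formal positive charge and N9 the formal negative charge. The alkyne `C[C:2]#[C:4]c1ccoc1` carries a methyl group on C2 and a furan ring on C4, joined through a ring carbon that is not bonded to the ring oxygen. Neither alkyne carbon bears a hydrogen atom, and each end of the triple bond therefore has a substituent.

Two orientations are open to this pair. The first is `Clc1ccc([CH:8]=[N+:7]=[N-:9])cc1.C[C:2]#[C:4]c1ccoc1>>C[C:2]1=[C:4](c2ccoc2)[N:9]=[N:7][C@@H:8]1c1ccc(Cl)cc1`, in which C8-C2 and N9-C4 form. The second is `Clc1ccc([CH:8]=[N+:7]=[N-:9])cc1.C[C:2]#[C:4]c1ccoc1>>C[C:2]1=[C:4](c2ccoc2)[C@H:8](c2ccc(Cl)cc2)[N:7]=[N:9]1`, in which C8-C4 and N9-C2 form. Two bonds form on each path. On both, C8-N7 drops to a single bond, and C2-C4 stays in the new ring as a double bond. Each product holds a five-membered ring made of C8, N7, N9, C2 and C4. Path 1 leads to `C[C:2]1=[C:4](c2ccoc2)[N:9]=[N:7][C@@H:8]1c1ccc(Cl)cc1`, where the furan-bearing C4 is bonded to N9 and the methyl-bearing C2 is bonded to C8. Path 2 leads to `C[C:2]1=[C:4](c2ccoc2)[C@H:8](c2ccc(Cl)cc2)[N:7]=[N:9]1`, where the furan-bearing C4 is bonded to C8 and the methyl-bearing C2 is bonded to N9.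

From these structures alone the forecaster reasoned that C8 would be the nucleophilic end of the dipole. The forecaster reasoned that C8 would seek the alkyne carbon best able to accept density in the forming bond. It reasoned that C4 would share its character with the furan ring. C2 was expected to be the terminus with the larger coefficient in the accepting orbital. N9 would then close onto the other carbon, and that sequence would give path 1. The forecaster thought that the chlorophenyl ring would make C8 the larger end of the dipole. Bringing C8 to C2 should ask for less room than bringing it over C4. The forecaster argued that the two rings would have to approach one another on path 2. The forecaster expected that path 1 would have the lower barrier, and that a gap of definite size would separate the two.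

Unless the sentence names something else, read every energy as electronic energy at ωB97M-V/def2-TZVP on geometries from B3LYP-D3(BJ)/def2-SVP in the gas phase and every barrier as measured from the separated molecules. On the order of the two barriers, the blind forecast that path 1 would have the lower barrier does not hold: the barrier in electronic energy above the separated molecules at ωB97M-V/def2-TZVP//B3LYP-D3(BJ)/def2-SVP in the gas phase on path 2, 17.3 kcal/mol, is lower than that on path 1, 18.5 kcal/mol. The blind forecast of 2.5 kcal/mol for the gap by which path 1 would lie below the other, both barriers taken in electronic energy above the separated molecules at ωB97M-V/def2-TZVP//B3LYP-D3(BJ)/def2-SVP in the gas phase, came out 3.7 kcal/mol too large. In the calculation, the barrier in electronic energy above the separated molecules at ωB97M-V/def2-TZVP//B3LYP-D3(BJ)/def2-SVP in the gas phase of path 2 lies 1.2 kcal/mol below that of path 1, and path 2 is favoured over path 1, of the paths computed.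

For the analysis of the two saddle points, bond orders are Wiberg bond orders in the IAO basis and charges are IAO charges, at B3LYP-D3(BJ)/def2-SVP. At each transition state the reacting atoms form a ring of five atoms. On path 1 the optimised structure has 2.26 Å for C8-C2 and 2.29 Å for N9-C4 at the transition state of path 1. The corresponding structure on path 2 has 2.28 Å for C8-C4 and 2.20 Å for N9-C2 at the transition state of path 2. The transition state is early in both paths.

The charges at these two structures come next. The two paths are about the same in the charge on C8 and the charge on N9, all at the transition state. On path 1 the alkyne carbons show C2 with a charge of -0.06 e at the transition state of path 1 and C4 with a charge of -0.09 e. On path 2 the alkyne carbons show C4 with a charge of -0.09 e at the transition state of path 2 and C2 with a charge of -0.04 e.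

The two ring products remain to be compared. The reaction energy in electronic energy between the separate, relaxed molecules of the two sides at ωB97M-V/def2-TZVP//B3LYP-D3(BJ)/def2-SVP in the gas phase on path 1, -53.0 kcal/mol, and that on path 2, -53.8 kcal/mol, are about the same. One further comparison concerns the barriers themselves: the barrier in electronic energy above the separated molecules at B3LYP-D3(BJ)/def2-SVP in the gas phase on path 1, 15.0 kcal/mol, and that on path 2, 14.0 kcal/mol, are about the same.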